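What is the barrier of the step `O=[C:10]1[O:8][C@H:4]2[CH:3]=[CH:2][C@:7]1(C(F)(F)F)[C:6](c1ccco1)=[CH:5]2>>O=[C:10]=[O:8].FC(F)(F)[c:7]1[cH:2][cH:3][cH:4][cH:5][c:6]1-c1ccco1`, and what does its transition state look like?

The forecaster could see the structures, the bonds that change, the level and the medium; it could see no number of the calculation. The step drawn here, read from left to right, is a retro-Diels-Alder loss of carbon dioxide from the bicyclic adduct of a 2-pyrone and an alkyne.

Read from the drawing, C7 is a bridgehead that carries the trifluoromethyl group and is bonded to the carbonyl carbon C10, while C4 is the other bridgehead and is bonded to the ring oxygen O8. The bridge of O8 and C10 spans the six-membered carbocycle of C2, C3, C4, C5, C6 and C7, which is drawn with double bonds between C2 and C3 and between C5 and C6. C6 carries the furyl group and stands next to C7. C10 also carries the carbonyl oxygen, so the fragment that leaves holds C10, O8 and that oxygen. Two bonds break as drawn, C7-C10 and C4-O8. O8-C10 rises to a double bond in the carbon dioxide that leaves, and the carbocycle ends as a benzene ring with the trifluoromethyl group and the furyl group on neighbouring carbons.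

The forecaster reasoned that two things would drive the fragmentation: the stability of the small linear molecule and the making of the new ring. The forecaster concluded that so strongly exothermic a step should have an early transition state, closer to the reactant than to the products, with both bonds only moderately stretched. The forecaster argued that stretching C7-C10 would put partial negative character on C7, and that the trifluoromethyl group would accept it well. The forecaster thought the ester oxygen could hold on longer at C4-O8, since its lone pairs would already be delocalized into the carbonyl. The forecaster therefore expected C7-C10 to be the longer of the two bonds at the transition state, with C4-O8 the shorter. The forecaster reasoned that the furyl group and the trifluoromethyl group would help polarize and weaken the bridge, and that this should keep the barrier down.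

Now to the calculation. The saddle point between the two sides has a single imaginary frequency of 562i cm-1. The path has a single stage.

For the carbon-carbon bond of the bridge, the optimised structures have C7-C10 at 1.57 Å at the reactant end of the path and C7-C10 at 1.79 Å at the transition state. The forecast of 2.25 Å for C7-C10 came out 0.46 Å too long.

The carbon-oxygen bond of the bridge stands at C4-O8 at 1.47 Å at the reactant end of the path and C4-O8 at 1.91 Å at the transition state. The forecast of 2.05 Å for C4-O8 came out 0.14 Å too long, which counts as a hit. The forecast that C7-C10 would be the longer of the two bonds at the transition state does not hold.

Bond orders come in now, and the charges are IAO charges and the bond orders are of Wiberg's kind, in the IAO basis, at B3LYP-D3(BJ)/def2-SVP. The bond order of C4-O8 at the transition state, 0.44, is smaller than that of C7-C10, 0.62. In terms of progress, C7-C10 stands at 29% of its change in bond order at the transition state, and C4-O8 stands at 50% of its change in bond order. The two breaking bonds have made 39% of their change in bond order on average. Turning to the position of the saddle point on the path, the blind forecast that the transition state would be early holds: this is an early transition state.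

As for the sequence of the two breaks, at the transition state, C4-O8 is further along than C7-C10, and along the path C4-O8 changes before C7-C10. The motion across the saddle point involves both bonds of the bridge: C7-C10 makes up 44% of the stretching of the two breaking bonds in the imaginary mode, and C4-O8 makes up 56% of the stretching of the two breaking bonds in the imaginary mode.

The remaining atoms have their own bond orders. The two bonds drawn double in the carbocycle stand at a C2-C3 bond order of 1.74 at the transition state and a C6-C5 bond order of 1.58. The bonds drawn single on either side of C4 stand at a C3-C4 bond order of 1.14 and a C4-C5 bond order of 1.20. Those on either side of C7 stand at a C7-C2 bond order of 1.08 and a C7-C6 bond order of 1.05. The departing fragment has an O8-C10 bond order of 1.41.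

What remains is the energy, and the level is M06-2X/def2-TZVP//B3LYP-D3(BJ)/def2-SVP in the gas phase and the energies are given in electronic energy, unless something else is named; a barrier is counted from the reactant at its lowest located minimum. For the whole step the calculation has a -48.0 kcal/mol reaction energy in electronic energy between the separate, relaxed molecules of the two sides at M06-2X/def2-TZVP//B3LYP-D3(BJ)/def2-SVP in the gas phase. For the climb to the transition state it gives a barrier in electronic energy above the reactant at its lowest located minimum at M06-2X/def2-TZVP//B3LYP-D3(BJ)/def2-SVP in the gas phase that comes to 19.2 kcal/mol. The blind forecast of 24.0 kcal/mol for the barrier in electronic energy above the reactant at its lowest located minimum at M06-2X/def2-TZVP//B3LYP-D3(BJ)/def2-SVP in the gas phase came out 4.8 kcal/mol too high.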